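How high is the barrier for this step, and what does its transition state look like: `CCOC(=O)[C:5]1=[C:6](C(=O)OC)[CH2:3][S:8](=O)(=O)[CH2:4]1>>CCOC(=O)[C:5]([C:6](C(=O)OC)=[CH2:3])=[CH2:4].O=[S:8]=O`?

The forecaster's first thought on seeing these structures was that sulfur dioxide would leave the ring with both carbon-sulfur bonds breaking in one movement. Let us read the drawing before following that thought further. The reactant is a five-membered ring holding one sulfur atom, and that sulfur carries two oxygens. S8 is bonded to C3 and C4, and the ring's double bond joins C5 and C6. C5 carries the ethyl ester group and C6 carries the methyl ester group. On the way to the product, C3-S8 and C4-S8 break. C3-C6 and C5-C4 each rise to a double bond, and C6-C5 drops to a single bond.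

The forecaster thought the two ester groups would have only a small electronic say in the barrier, because they are not conjugated directly with the breaking bonds. The forecaster argued that they would work against the step in another way. The diene should have to become roughly cisoid and nearly planar, and that shape should push the esters toward each other. The forecaster concluded that the barrier should come out a little above that of the bare cyclic sulfone. The forecaster assumed that the step would cost electronic energy, and it reasoned that both carbon-sulfur bonds would have to stretch a long way before the diene conjugation was established. The forecaster inferred that each bond should be stretched well beyond its normal length at the saddle point, and that the transition state should be central.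

As drawn, from left to right, this step is a cheletropic loss of sulfur dioxide from a 3-sulfolene to a diene.

Now to the energies of this step. Energies are given in electronic energy at ωB97M-V/def2-TZVP//B3LYP-D3(BJ)/def2-SVP in the gas phase, unless something else is named, and a barrier is counted from the reactant at its lowest located minimum. The step as a whole comes with a 14.9 kcal/mol reaction energy in electronic energy between the separate, relaxed molecules of the two sides at ωB97M-V/def2-TZVP//B3LYP-D3(BJ)/def2-SVP in the gas phase. For the climb itself the calculation gives a barrier in electronic energy above the reactant at its lowest located minimum at ωB97M-V/def2-TZVP//B3LYP-D3(BJ)/def2-SVP in the gas phase that comes to 35.1 kcal/mol. The blind forecast of 36.0 kcal/mol for the barrier in electronic energy above the reactant at its lowest located minimum at ωB97M-V/def2-TZVP//B3LYP-D3(BJ)/def2-SVP in the gas phase lies 0.9 kcal/mol over the calculated value and counts as a hit.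

Next come the two carbon-sulfur bonds. The reactant has a C3-S8 distance of 1.84 Å at the reactant end of the path and a C4-S8 distance of 1.84 Å. The optimised saddle point has a C3-S8 distance of 2.30 Å at the transition state. The forecast of 2.36 Å for C3-S8 is 0.06 Å longer than the calculated value and counts as a hit. The other carbon-sulfur bond has a C4-S8 distance of 2.37 Å. The forecast of 2.42 Å for C4-S8 is 0.05 Å longer than the calculated value and counts as a hit.

What about the electrons in these bonds? The bond orders are of Wiberg's kind, in the IAO basis and the charges are IAO charges, at B3LYP-D3(BJ)/def2-SVP. Sulfur carries 1.92 e on S8 at the reactant end of the path and then 1.52 e on S8 at the transition state. C3 carries -0.44 e on C3 at the reactant end of the path and then -0.31 e on C3 at the transition state. C4 shows -0.44 e on C4 at the reactant end of the path and then -0.31 e on C4 at the transition state. For the bonds to sulfur, the bond order of C3-S8 at the transition state, 0.35, and that of C4-S8, 0.31, are about the same. Within the carbon chain the saddle point has a C3-C6 bond order of 1.37 at the transition state, a C5-C4 bond order of 1.41 and a C6-C5 bond order of 1.37.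

That leaves the question of where the saddle point sits along the path. The two breaking bonds have made 56% of their change in bond order on average. The blind forecast that the transition state would be central holds: the saddle point is central.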